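Bonds to make and bonds to break carry their atom labels in the drawing: `N[CH:6]=[O:3].C[CH:9]([OH:1])[CH:5](C)N>>C[CH:9]=[O:1].C[CH:5](N)[CH:6](N)[OH:3]`. A class here gathers steps in which the same bonds change; in this step a carbon-carbon bond forms, a hydrogen-oxygen bond forms, a carbon-carbon bond breaks, a hydrogen-oxygen bond breaks, a carbon-oxygen single bond becomes a double bond and a carbon-oxygen double bond becomes a single bond; its fellow members are steps that start from two molecules, from a public data set, recomputed here. The sorting looks at the changing bonds and at which of them share an atom, at nothing beyond in the molecules; the members hold up to 10 non-hydrogen atoms.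

C6-C5 forms, O3-H1 forms, C5-C9 breaks and H1-O1 breaks. C9-O1 rises to a double bond and C6-O3 drops to a single bond. The two starting molecules are formamide and an amino alcohol with a chain of four carbons. In formamide, C6 carries an amino group and one hydrogen and is doubly bonded to O3. In the amino alcohol, C9 and C5 are neighbours in the middle of the chain. C9 carries a methyl group, one hydrogen and the hydroxyl oxygen O1, and H1 is the hydrogen on O1. C5 carries a methyl group, an amino group and one hydrogen. No atom bears a formal charge on either side of the reaction. At the saddle point the reacting atoms C6, O3, H1, O1, C9 and C5 form a ring of six atoms. The products are acetaldehyde, with C9 as its aldehyde carbon, and a new amino alcohol, in which C6 bears an amino group, a hydroxyl group, one hydrogen and C5.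

Geometries from B3LYP-D3(BJ)/def2-SVP; on them electronic energies in the gas phase, barriers from the separated molecules. At B3LYP-D3(BJ)/def2-SVP this step's barrier is 69.2 kcal/mol, at ωB97M-V/def2-TZVP 81.6 kcal/mol: a move by +12.4 kcal/mol. Among the 119 steps of its class computed alike the median move is +9.9 kcal/mol; between +7.4 kcal/mol and +12.7 kcal/mol lie eight of ten: this step lies inside that span. Take the barrier at B3LYP-D3(BJ)/def2-SVP of a next step computed alike and add the median of its class; the barrier at ωB97M-V/def2-TZVP should lie within 2.8 kcal/mol of that: the sum lay that near in eight of ten or more of the steps counted. 12.4 kcal/mol is this step's miss with nothing added, 2.5 kcal/mol its miss with the median added (69.2 kcal/mol gives 79.1 kcal/mol, against 81.6 kcal/mol at ωB97M-V/def2-TZVP); the second is within the allowance. The 119 steps counted include this step.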